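Which bonds have to be made, and which have to change in order, in `CC[C:7](CC)=[C:8]=O.[CH:5]#[CH:4]>>CC[C:7]1(CC)[C:8](=O)[CH:5]=[CH:4]1`?

The step drawn here, read from left to right, is a [2+2] cycloaddition of a ketene with an alkyne to a cyclobutenone.

Bonds C7-C4 and C8-C5 have to be made. Each joins a carbon of the ketene to a carbon of the alkyne: C7 and C8 belong to the ketene, C4 and C5 to the alkyne. Two bonds form, and nothing in the drawn structures breaks outright. Two further bonds change in order as drawn. C7-C8 drops to a single bond. C5-C4, a triple bond in the alkyne, is a double bond in the product.

The ketene, `CC[C:7](=[C:8]=O)CC`, is a chain of three atoms joined by two double bonds: C7, C8 and the oxygen. C7 bears two ethyl groups, each joined through its methylene carbon, and it carries no hydrogen. C8 bears the oxygen and nothing else beyond C7, and its carbon-oxygen double bond is drawn the same on both sides of the arrow.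

The alkyne, `[CH:5]#[CH:4]`, is acetylene: C4 and C5 joined by a triple bond, with one hydrogen on each. Its two ends are alike as drawn, each a carbon with one hydrogen.

The labels fix the pairing. C7, the carbon with the ethyl groups, is joined to C4, and C8, the carbon with the oxygen, is joined to C5.

The product, `CC[C:7]1(CC)[CH:4]=[CH:5][C:8]1=O`, holds a new four-membered ring of C7, C8, C5 and C4: C7 now bears the two ethyl groups beside its two ring bonds, C8 bears the ketone oxygen, and C4 and C5 bear one hydrogen each across the ring double bond.

Counted from the separated molecules; in this class two molecules meet at the saddle point; all at B3LYP-D3(BJ)/def2-SVP, geometries and harmonic frequencies too, as ideal gases at 298.15 K and 1 atm each. Added here are the changes in zero-point energy and thermal enthalpy and the entropy term, which is minus the temperature times the change in entropy. 24.6 kcal/mol in electronic energy, 35.6 kcal/mol in free energy: a correction of +11.0 kcal/mol. The entropy term alone comes to +11.5 kcal/mol: at the saddle point two molecules move as one unit, and free motion has turned into vibration. 70 reactions counted for the class: a median correction of +11.9 kcal/mol, four in five between +10.2 kcal/mol and +13.6 kcal/mol; here it lies inside that range. Adding 11.9 kcal/mol to the electronic barrier of each of these reactions gave the one in free energy to within 1.7 kcal/mol in at least four cases in five: the margin to keep. This reaction's own sum, 36.5 kcal/mol, misses the computed 35.6 kcal/mol by 0.9 kcal/mol: inside the margin. On the same geometries the more reliable ωB97M-V/def2-TZVP gives this step an electronic barrier of 32.9 kcal/mol.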